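In `O=[C:4]([CH:2]=[N+:9]=[N-:8])[CH2:1]Cc1ccncc1>>[N:8]#[N:9].O=[C:4]=[CH:2][CH2:1]Cc1ccncc1` three bonds have to be made or broken: C1-C2 forms, C1-C4 breaks and C2-N9 breaks. The reactant on the left is a diazo ketone. C4 is the carbonyl carbon, and it has three neighbours: the oxygen, the methylene carbon C1 and the diazo carbon C2. C2 bears one hydrogen and is double-bonded to N9, the central nitrogen with the formal positive charge. N9 is in turn double-bonded to N8, the terminal nitrogen with the formal negative charge. C1 carries two hydrogens and leads through a second methylene group to a six-membered pyridine ring, joined at the carbon opposite the ring nitrogen.

Now trace the atoms from the left side of the arrow to the right. C2-N9 breaks, so N9 and N8 leave as molecular nitrogen, and the link between them goes from the double bond as drawn to a triple bond. C2 has thus given up one neighbour, and C1 takes that place: C1-C2 forms and C1-C4 breaks. C1 keeps its two hydrogens and its link to the second methylene group, and it exchanges C4 for C2. C2 keeps three neighbours, its hydrogen, C4 and now C1 in place of N9. C4 is left with two neighbours, the oxygen and C2, and C4-C2 rises to a double bond, so C4 becomes the central carbon of a ketene. The carbon-oxygen double bond stays as drawn, and so do the pyridine ring and the second methylene group. One molecule enters and two leave, with every atom of the reactant accounted for in the ketene or in the nitrogen, and all of these bond changes belong to the same step.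

Energies are electronic, at B3LYP-D3(BJ)/def2-SVP; the barrier is counted from the minimum at the reactant end of the path; each number in a solvent rests on single points at the gas-phase geometries and is set against the gas phase; 0.5 kcal/mol or less counts as about the same. For this step the calculation finds a barrier of 44.2 kcal/mol in the gas phase. In acetonitrile the conductor-like model lowers the barrier by 1.1 kcal/mol and SMD lowers it by 0.6 kcal/mol. In toluene the conductor-like model lowers the barrier by 0.6 kcal/mol and SMD raises it by 0.6 kcal/mol. Acetonitrile and toluene leave the barrier about where the other does, 0.5 kcal/mol apart, both in the conductor-like model. By charge is meant the IAO charge. The labelled atoms are the methylene carbon C1, the diazo carbon C2, the carbonyl carbon C4 and the two diazo nitrogens N9 and N8, and the bonds that change at them are C1-C2, C1-C4, C2-N9, C4-C2 and N9-N8. The labelled atoms bear 0.36 e less charge, whatever its sign, at the transition state than at the reactant end of the path. Take 100 steps computed alike whose labelled atoms bear over 0.10 e less charge, signs aside, at the transition state: acetonitrile in the conductor-like model lowers the barrier in 31 of them, leaves it about the same in 36 and raises it in 33; this step is among the 31 with the lower barrier; in SMD acetonitrile lowers this step's barrier. With the geometries unchanged, a better level, ωB97M-V/def2-TZVP, gives this step a gas-phase barrier of 35.2 kcal/mol.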